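Two bonds have to be made in `C=CC[N:2]=[N+:4]=[N-:9].COCC[C:8]#[CH:6]>>C=CC[n:2]1[n:4][n:9][cH:6][c:8]1CCOC`: N2-C8 and N9-C6. No bond is drawn as breaking outright. The azide `C=CC[N:2]=[N+:4]=[N-:9]` brings N2, N4 and N9, and the alkyne `[CH:6]#[C:8]CCOC` brings C8 and C6. The step drawn here, read from left to right, is a 1,3-dipolar cycloaddition of an azide to an alkyne.

N2 is the nitrogen that carries the allyl group, N9 is the nitrogen at the other end of the azide, C8 is the alkyne carbon that carries the methoxyethyl chain, and C6 is the alkyne carbon with the hydrogen. The azide is drawn with a plus charge on N4 and a minus charge on N9, and the product `C=CC[n:2]1[n:4][n:9][cH:6][c:8]1CCOC` carries no formal charges. C8-C6 is drawn as a triple bond in the alkyne, and N2-N4 and N4-N9 as double bonds in the azide; all three stand in the product as bonds of a five-membered ring made of N2, N4, N9, C6 and C8. The carbon-carbon double bond of the allyl group and the ether oxygen of the chain stand unchanged on both sides of the arrow.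

What I care about as somebody who makes molecules is which atoms end up next to which, and the drawing settles that: the allyl group on N2 and the chain on C8 sit on neighbouring ring atoms, and C6 keeps its hydrogen. The energy and the way there are left to the calculation.

Throughout, energies are given in electronic energy at B3LYP-D3(BJ)/def2-SVP in the gas phase and a barrier is counted from the complex of the two partners, unless something else is named. Along the way, the bond orders are of Wiberg's kind, in the IAO basis.

Watch N2 against C8 and N9 against C6. The point at 26% of the stretch of the path in which the bonds change has an electronic energy at B3LYP-D3(BJ)/def2-SVP in the gas phase of 19.2 kcal/mol above the complex of the two partners, with 2.26 Å for N2-C8 (bond order 0.22), 2.18 Å for N9-C6 (0.28).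

Where does the transition state lie? The transition state is reached at 30% of the stretch of the path in which the bonds change.

How high does it stand? The calculation finds a 19.4 kcal/mol barrier at B3LYP-D3(BJ)/def2-SVP in the gas phase, in electronic energy, above the complex of the two partners. Right beside it stands a 23.0 kcal/mol barrier at ωB97M-V/def2-TZVP//B3LYP-D3(BJ)/def2-SVP in the gas phase, in electronic energy, above the complex of the two partners.

How far have the forming bonds come there? The two forming bonds have made 22% of their change in bond order at the transition state, on average: by that measure (under 40% early, over 60% late) it is early; where it lies on the way, in per cent of the stretch, is another measure.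

The path has a single stage.

Back to the atoms N2, C8, N9 and C6. The point at 76% of the stretch of the path in which the bonds change has an electronic energy at B3LYP-D3(BJ)/def2-SVP in the gas phase of 22.8 kcal/mol below the complex of the two partners, with 1.75 Å for N2-C8 (bond order 0.87), 1.59 Å for N9-C6 (1.03). The point at 76% of that stretch is not the path's end: its energy stands 45.4 kcal/mol above the minimum at the product end of the path. The step has a reaction energy of -68.2 kcal/mol at B3LYP-D3(BJ)/def2-SVP in the gas phase, in electronic energy, between the minima at the two ends of the path.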